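`C[C:9]1(C)[C:1](C(F)(F)F)=[CH:5][CH2:6][S:8]1(=O)=O`

The bonds to find are C9-S8 and C6-S8, and you find them in this reaction, drawn for the trifluoromethyl member: `C[C:9]1(C)[C:1](C(F)(F)F)=[CH:5][CH2:6][S:8]1(=O)=O>>C[C:9](C)=[C:1](C(F)(F)F)[CH:5]=[CH2:6].O=[S:8]=O`. Both of them break. What leaves is `O=S=O`, and what stays behind is the open chain `[CH2:6]=[CH:5][C:1](=[C:9](C)C)C(F)(F)F`. Can you see what else has to change? C1-C5 drops to a single bond, C9-C1 rises to a double bond, and C5-C6 rises to a double bond. All of this happens in one ring, and no new connection between atoms forms.

Count that ring in `C[C:9]1(C)[C:1](C(F)(F)F)=[CH:5][CH2:6][S:8]1(=O)=O`: four carbons and one sulfur, five atoms. Now walk round it with me. S8 is bonded to C9, C9 to C1, C1 to C5, C5 to C6, and C6 back to S8. Sulfur carries two oxygens. C9 carries two methyl groups in every member, while C6 carries two hydrogens, and these are the two carbons that lose sulfur.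

What differs from member to member? One group, the one on C1. Where does that group sit relative to the breaking bonds? C1 has no bond to S8. It is bonded to C9, and between C1 and C6 stands C5.

You can sort the six by the atom that joins the group to C1. In four members that atom is a carbon with four single bonds. The trifluoromethyl and difluoromethyl groups, as in `C[C:9]1(C)[C:1](C(F)F)=[CH:5][CH2:6][S:8]1(=O)=O`, carry fluorine on that carbon. The cyclopropyl group in `C[C:9]1(C)[C:1](C2CC2)=[CH:5][CH2:6][S:8]1(=O)=O` joins through a carbon of a three-membered ring, and the cyanomethyl group in `C[C:9]1(C)[C:1](CC#N)=[CH:5][CH2:6][S:8]1(=O)=O` through a methylene carbon. In the 3-furyl member, `C[C:9]1(C)[C:1](c2ccoc2)=[CH:5][CH2:6][S:8]1(=O)=O`, the atom is a carbon of a second five-membered ring, one that holds an oxygen. In the fluoro member, `C[C:9]1(C)[C:1](F)=[CH:5][CH2:6][S:8]1(=O)=O`, a fluorine atom sits directly on C1.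

So here are the open questions. How high is the climb out of the ring? How far have the two bonds come at the saddle point? And which other quantity goes with the height?

Before any energy, one convention: unless the sentence names something else, read every energy as electronic energy at ωB97M-V/def2-TZVP on geometries from B3LYP-D3(BJ)/def2-SVP in the gas phase and every barrier as measured from the reactant at its lowest located minimum. How high, then? Start with the two groups that carry fluorine on carbon: the barrier in electronic energy above the reactant at its lowest located minimum at ωB97M-V/def2-TZVP//B3LYP-D3(BJ)/def2-SVP in the gas phase for the trifluoromethyl member, 37.5 kcal/mol, and that for the difluoromethyl member, 37.0 kcal/mol, are about the same. Next, set the cyclopropyl and 3-furyl members side by side: the barrier in electronic energy above the reactant at its lowest located minimum at ωB97M-V/def2-TZVP//B3LYP-D3(BJ)/def2-SVP in the gas phase for the cyclopropyl member, 37.1 kcal/mol, is higher than that for the 3-furyl member, 35.9 kcal/mol. Then take the cyanomethyl and fluoro members: the barrier in electronic energy above the reactant at its lowest located minimum at ωB97M-V/def2-TZVP//B3LYP-D3(BJ)/def2-SVP in the gas phase for the fluoro member, 35.2 kcal/mol, is lower than that for the cyanomethyl member, 36.5 kcal/mol. Over all six, the calculation finds a range of 2.3 kcal/mol between the lowest and the highest value of the barrier in electronic energy above the reactant at its lowest located minimum at ωB97M-V/def2-TZVP//B3LYP-D3(BJ)/def2-SVP in the gas phase in the series.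

Now go to the saddle point itself. Bond orders are Wiberg bond orders in the IAO basis, at B3LYP-D3(BJ)/def2-SVP. In the optimised structures, the transition state is central in all six members. Take one member at a time for the two breaking bonds: C9-S8 stands at 61% of its change in bond order at the transition state of the trifluoromethyl member, and C6-S8 stands at 59% of its change in bond order. At the transition state of the trifluoromethyl member, C9-S8 and C6-S8 are about equally far along. Turn to the fluoro case: C9-S8 stands at 49% of its change in bond order at the transition state of the fluoro member, and C6-S8 stands at 61% of its change in bond order.

How evenly do the two bonds change across the group? You get a synchronicity of 0.99 at the transition state of the trifluoromethyl member, a synchronicity of 0.96 at the transition state of the difluoromethyl member and a synchronicity of 0.89 at the transition state of the cyclopropyl member. Beside these stand a synchronicity of 0.91 at the transition state of the 3-furyl member, a synchronicity of 0.94 at the transition state of the cyanomethyl member and a synchronicity of 0.89 at the transition state of the fluoro member.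

What do the distances look like? The computed geometries have 2.39 Å for C9-S8 and 2.37 Å for C6-S8 at the transition state of the trifluoromethyl member, and 2.31 Å for C9-S8 and 2.41 Å for C6-S8 at the transition state of the difluoromethyl member. Next you read 2.24 Å for C9-S8 and 2.45 Å for C6-S8 at the transition state of the cyclopropyl member, and 2.25 Å for C9-S8 and 2.42 Å for C6-S8 at the transition state of the 3-furyl member. The remaining two have 2.28 Å for C9-S8 and 2.42 Å for C6-S8 at the transition state of the cyanomethyl member, and 2.24 Å for C9-S8 and 2.42 Å for C6-S8 at the transition state of the fluoro member.

Does the C9-S8 distance at the transition state go along with the barrier?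

Among the six members, in every pair that differs in both, the lower barrier in electronic energy above the reactant at its lowest located minimum at ωB97M-V/def2-TZVP//B3LYP-D3(BJ)/def2-SVP in the gas phase goes with the shorter C9-S8 distance at the transition state; in two further pairs the barrier differs though that distance does not.

Now the reaction energies. Begin with a reaction energy of 20.6 kcal/mol in electronic energy between the separate, relaxed molecules of the two sides at ωB97M-V/def2-TZVP//B3LYP-D3(BJ)/def2-SVP in the gas phase for the trifluoromethyl member. Beside it stands a reaction energy of 21.5 kcal/mol in electronic energy between the separate, relaxed molecules of the two sides at ωB97M-V/def2-TZVP//B3LYP-D3(BJ)/def2-SVP in the gas phase for the difluoromethyl member. Then comes a reaction energy of 22.5 kcal/mol in electronic energy between the separate, relaxed molecules of the two sides at ωB97M-V/def2-TZVP//B3LYP-D3(BJ)/def2-SVP in the gas phase for the cyclopropyl member. Next you have a reaction energy of 20.0 kcal/mol in electronic energy between the separate, relaxed molecules of the two sides at ωB97M-V/def2-TZVP//B3LYP-D3(BJ)/def2-SVP in the gas phase for the 3-furyl member. Add to these a reaction energy of 19.9 kcal/mol in electronic energy between the separate, relaxed molecules of the two sides at ωB97M-V/def2-TZVP//B3LYP-D3(BJ)/def2-SVP in the gas phase for the cyanomethyl member. Finally there is a reaction energy of 15.4 kcal/mol in electronic energy between the separate, relaxed molecules of the two sides at ωB97M-V/def2-TZVP//B3LYP-D3(BJ)/def2-SVP in the gas phase for the fluoro member.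

Does the reaction energy go along with the barrier?

Among the six members, in every pair that differs in both, the lower barrier in electronic energy above the reactant at its lowest located minimum at ωB97M-V/def2-TZVP//B3LYP-D3(BJ)/def2-SVP in the gas phase goes with the lower reaction energy between the separate, relaxed molecules of the two sides; in one further pair the barrier differs though the reaction energy does not.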